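`C1CC1[C:9]#[N+:1][O-:5].CC[C:8](C)=[CH2:6]>>CC[C@@:8]1(C)[C:9](C2CC2)=[N:1][O:5][CH2:6]1`

`Br[C:9]#[N+:1][O-:5].CC[C:8](C)=[CH2:6]>>CC[C@@:8]1(C)[C:9](Br)=[N:1][O:5][CH2:6]1`

Taken from left to right as drawn, the one reaction is a 1,3-dipolar cycloaddition of a nitrile oxide to an alkene and so is the other.

The single change is the group on C9: a cyclopropyl ring in the cyclopropyl member, a bromine atom in the bromo member. On the left of each reaction stand two separate molecules. One is the nitrile oxide, a chain of C9, N1 and O5 with a triple bond between C9 and N1, a positive charge on N1 and a negative charge on O5. The other is the alkene, whose methylene end C6 is double-bonded to C8, and C8 carries a methyl and an ethyl group. On the right stands one molecule with a five-membered ring of C8, C9, N1, O5 and C6. Two bonds are new in it: C9-C8 and O5-C6. C8-C6 drops to a single bond, and C9-N1, triple on the left, is a double bond on the right. The charges on N1 and O5 are gone. The changed group sits directly on C9 on both sides, and C9 is an atom whose bonds change. On the right C9 is a ring atom, so the group hangs directly on the ring. O5 and C6, the atoms of the other new bond, are each two bonds away from C9.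

Lower means more negative or less positive, and a lower member is named only where the two differ by more than 1.0 kcal/mol; what is compared throughout is the electronic reaction energy in the gas phase; the same structures, those optimised at B3LYP-D3(BJ)/def2-SVP, are used at both levels; one definition serves both members: right-hand side less left-hand side, taken between the separate, relaxed molecules of the two sides.

The cyclopropyl member has a reaction energy of -43.9 kcal/mol at M06-2X/def2-TZVP, the bromo member one of -53.8 kcal/mol: the bromo member is lower in reaction energy by 9.9 kcal/mol.

At ωB97M-V/def2-TZVP, -47.9 kcal/mol is computed as the reaction energy of the cyclopropyl member, -57.4 kcal/mol as that of the bromo member; the two differ by 9.5 kcal/mol, with the bromo member the lower.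

On paper, the bromo member's reaction forwards and the cyclopropyl member's backwards add up to an exchange, whose energy is the bromo member's reaction energy less the cyclopropyl member's.

The step from M06-2X/def2-TZVP to ωB97M-V/def2-TZVP changes the reaction energy of the cyclopropyl member by -4.0 kcal/mol and that of the bromo member by -3.6 kcal/mol; the difference was -9.9 kcal/mol and becomes -9.5 kcal/mol: a change of 0.4 kcal/mol.

The count for this class covers 865 pairs built from 961 reactions: a pair's difference changes by a median of 0.3 kcal/mol, against 4.3 kcal/mol for a reaction energy alone, both as sizes; in eight pairs out of ten the change is 0.7 kcal/mol or less; a lower member can be named at M06-2X/def2-TZVP in 595 pairs: at ωB97M-V/def2-TZVP the same member is lower in 561, the other in none, and the call is too close in 34; this pair was itself counted.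

If the pair is a new one of this class, the difference at M06-2X/def2-TZVP serves as the estimate at ωB97M-V/def2-TZVP, to within 0.7 kcal/mol eight times out of ten; in 561 of the 595 ranked pairs the lower member stays the same; single reaction energies are shifted at least twice as much, 4.3 kcal/mol against 0.3 kcal/mol in the median; the accuracy of either level is not what these counts test.

Carried over unchanged, this pair's difference would be off by 0.4 kcal/mol, within the 0.7 kcal/mol allowed; the ranking is the same both times: the bromo member lies lower at M06-2X/def2-TZVP and at ωB97M-V/def2-TZVP.

How often such an estimate holds was counted on some computed cases of the class; for further cases it may hold less often.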